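The groups around the reacting atoms can be read off the reaction as drawn: `CCC(=O)[N-:1][N+:4](C)=[CH2:6].C[Se][CH:2]=[CH2:7]>>CCC(=O)[N:1]1[N:4](C)[CH2:6][C@H:2]([Se]C)[CH2:7]1`.

In the left-hand molecule, N1 carries the formal negative charge and the carbonyl group of a propanoyl chain. Its neighbour N4 carries the formal positive charge, a methyl group and a double bond to C6, a methylene carbon. In the right-hand molecule, C2 carries the methylseleno group, and C7 is the methylene end of the double bond. As drawn, from left to right, this step is a 1,3-dipolar cycloaddition of an azomethine imine to an alkene.

The atoms N1, N4 and C6 make up a three-atom chain with N4 in the middle, and the two ends of that chain take on new bonds. Two bonds form: C6-C2 forms between the methylene carbon of the chain and the carbon that bears selenium, and N1-C7 forms between the acylated nitrogen and the methylene end of the alkene. C6-N4 drops to a single bond, and C2-C7 drops to a single bond as well. The nitrogen-nitrogen bond stays in place, and the carbonyl group and the methylseleno group stand outside the drawn bond changes.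

The product has a five-membered ring of two nitrogens and three carbons, and its formal charges are gone. The carbon bearing selenium sits in that ring between two methylene groups and is a stereocentre as drawn.

Two conventions come in for following the path from the reactant end. The setting, unless another is named: electronic energy, B3LYP-D3(BJ)/def2-SVP, the gas phase, with a barrier measured from the complex of the two partners. By bond order is meant the Wiberg bond order in the IAO basis, by charge the IAO charge.

The atoms to watch are the pairs C6 and C2, and N1 and C7. 3% into the stretch of the path in which the bonds change, the electronic energy at B3LYP-D3(BJ)/def2-SVP in the gas phase stands at 2.1 kcal/mol above the complex of the two partners; C6-C2 is 2.89 Å long (bond order 0.06), N1-C7 is 2.63 Å long (0.07).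

Where does the transition state lie? The transition state comes at 49% of the stretch of the path in which the bonds change.

How far have the two forming bonds changed at that point? At the transition state the two forming bonds stand, on average, at 31% of their change in bond order; under 40% counts as early and over 60% as late, so it is early; the per cent of the stretch measures something else, the place on the way.

How high does the transition state stand? The climb to it comes to a barrier of 6.8 kcal/mol in electronic energy above the complex of the two partners at B3LYP-D3(BJ)/def2-SVP in the gas phase. Beside that stands a barrier of 10.5 kcal/mol in electronic energy above the complex of the two partners at ωB97M-V/def2-TZVP//B3LYP-D3(BJ)/def2-SVP in the gas phase.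

From the reactant end to the product end, the path runs in one stage.

What lengths and bond orders do C6-C2 and N1-C7 reach towards the close of the stretch? 98% into the stretch of the path in which the bonds change, the electronic energy at B3LYP-D3(BJ)/def2-SVP in the gas phase stands at 28.6 kcal/mol below the complex of the two partners; C6-C2 is 1.61 Å long (bond order 0.94), N1-C7 is 1.63 Å long (0.89). The path goes on beyond the point at 98% of that stretch: the energy there is still 11.6 kcal/mol above the minimum at the product end of the path. The step has a reaction energy that comes to -40.2 kcal/mol in electronic energy between the minima at the two ends of the path at B3LYP-D3(BJ)/def2-SVP in the gas phase.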